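`C[C@:8]12[C@@H](C3CC3)[C@H]([N+](=O)[O-])[C@H:6]([N:9]=[N:4]1)[N:2]=[N:1]2`

What can you read off the drawing? Start with the two bridgeheads, C8 and C6. C8 carries a methyl group, and its neighbour in the carbon bridge bears the cyclopropyl group. C6 carries a hydrogen, and its neighbour bears the nitro group. Two further bridges, each a pair of doubly bonded nitrogens, join C8 to C6: N1 with N2, and N4 with N9. Here is the step: `C[C@:8]12[C@@H](C3CC3)[C@H]([N+](=O)[O-])[C@H:6]([N:9]=[N:4]1)[N:2]=[N:1]2>>C[C:8]1=[N:4][N:9]=[CH:6][C@@H]([N+](=O)[O-])[C@@H]1C1CC1.[N:2]#[N:1]`. The step drawn here, read from left to right, is a retro-Diels-Alder loss of dinitrogen from the bicyclic adduct of an azine and an alkene.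

What has to change? C8-N1 breaks and N2-C6 breaks, and N1 and N2 leave as dinitrogen. What remains is a six-membered ring. In that ring C8-N4 rises to a double bond, as does C6-N9, and N9-N4 drops to a single bond.

What would you reason from these structures alone? The forecaster reasoned that the developing double bonds would gain delocalization in the transition state. It argued that dinitrogen would be an exceptionally good thermodynamic sink. The forecaster judged that the methyl, nitro and cyclopropyl groups would have only small effects. The forecaster expected the new triple bond and the imine carbons in a conjugated ring to release a great deal of energy.

So how high is the barrier? The setting, unless another is named: electronic energy, ωB97M-V/def2-TZVP//B3LYP-D3(BJ)/def2-SVP, the gas phase, with a barrier measured from the reactant at its lowest located minimum. The calculation arrives at a barrier of 11.9 kcal/mol above the reactant at its lowest located minimum, in electronic energy at ωB97M-V/def2-TZVP//B3LYP-D3(BJ)/def2-SVP in the gas phase. The blind forecast of 27.0 kcal/mol for the barrier in electronic energy above the reactant at its lowest located minimum at ωB97M-V/def2-TZVP//B3LYP-D3(BJ)/def2-SVP in the gas phase proved 15.1 kcal/mol too high.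

From where do you count? The path has a minimum of its own at its reactant end, so take that as a second starting point. That count comes to a barrier of 11.9 kcal/mol above the minimum at the reactant end of the path, in electronic energy at ωB97M-V/def2-TZVP//B3LYP-D3(BJ)/def2-SVP in the gas phase.

What about the level of theory? Level after level on the same structures (the saddle point and the minima on both sides, from B3LYP-D3(BJ)/def2-SVP), the barrier in electronic energy above the reactant at its lowest located minimum in the gas phase reads 8.9 kcal/mol at B3LYP-D3(BJ)/def2-SVP, 10.9 kcal/mol at M06-2X/6-311+G(d,p), 12.3 kcal/mol at ωB97X-D/6-311+G(d,p), 12.2 kcal/mol at ωB97X-D/def2-TZVP and 11.9 kcal/mol at ωB97M-V/def2-TZVP. Now take the shifts one at a time. Set against B3LYP-D3(BJ)/def2-SVP, M06-2X/6-311+G(d,p)//B3LYP-D3(BJ)/def2-SVP raises the barrier, counted from the reactant at its lowest located minimum, by 2.0 kcal/mol; both barriers are in electronic energy in the gas phase. Next in the row, set against B3LYP-D3(BJ)/def2-SVP, ωB97X-D/6-311+G(d,p)//B3LYP-D3(BJ)/def2-SVP raises the barrier, counted from the reactant at its lowest located minimum, by 3.4 kcal/mol; both barriers are in electronic energy in the gas phase. The third shift completes the comparison: set against B3LYP-D3(BJ)/def2-SVP, ωB97X-D/def2-TZVP//B3LYP-D3(BJ)/def2-SVP raises the barrier, counted from the reactant at its lowest located minimum, by 3.3 kcal/mol; both barriers are in electronic energy in the gas phase.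

And the medium? Going from the gas phase to a conductor-like polarizable continuum model of acetonitrile at B3LYP-D3(BJ)/def2-SVP, in electronic energy, moves the barrier, counted from the reactant at its lowest located minimum, by 0.0 kcal/mol: the two values count as about the same. The other acetonitrile model comes next: going from the gas phase to the SMD (solvation model based on density) continuum model of acetonitrile at B3LYP-D3(BJ)/def2-SVP, in electronic energy, moves the barrier, counted from the reactant at its lowest located minimum, by 0.4 kcal/mol: the two values count as about the same. Then you can turn to toluene: going from the gas phase to a conductor-like polarizable continuum model of toluene at B3LYP-D3(BJ)/def2-SVP, in electronic energy, moves the barrier, counted from the reactant at its lowest located minimum, by 0.1 kcal/mol: the two values count as about the same. Its second model closes the set: going from the gas phase to the SMD (solvation model based on density) continuum model of toluene at B3LYP-D3(BJ)/def2-SVP, in electronic energy, moves the barrier, counted from the reactant at its lowest located minimum, by 0.3 kcal/mol: the two values count as about the same.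

Where does the step lead? The step shows a reaction energy of -38.6 kcal/mol between the minima at the two ends of the path, in electronic energy at ωB97M-V/def2-TZVP//B3LYP-D3(BJ)/def2-SVP in the gas phase. It also shows a reaction energy of -36.0 kcal/mol between the minima at the two ends of the path, in electronic energy at B3LYP-D3(BJ)/def2-SVP in the gas phase. The step further has a reaction energy of -36.6 kcal/mol between the separate, relaxed molecules of the two sides, in electronic energy at ωB97M-V/def2-TZVP//B3LYP-D3(BJ)/def2-SVP in the gas phase. The blind forecast of -46.0 kcal/mol for the reaction energy in electronic energy between the separate, relaxed molecules of the two sides at ωB97M-V/def2-TZVP//B3LYP-D3(BJ)/def2-SVP in the gas phase proved 9.4 kcal/mol too low.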